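The bonds to be made and broken stand in the reaction as drawn, `C/[N:3]=[N+:6](\C)[N-:2]c1cccc(F)c1.Cl[C:9]#[CH:7]>>C[N:3]1[N:6](C)[N:2](c2cccc(F)c2)[CH:7]=[C:9]1Cl`. The step drawn here, read from left to right, is a 1,3-dipolar cycloaddition of an azimine to an alkyne.

The two new bonds are N3-C9 and N2-C7, and each joins an end nitrogen of the azimine to one carbon of the alkyne. The drawing shows no bond that breaks outright. The left side holds two molecules. The azimine is an open chain of three nitrogen atoms, N3, N6 and N2. N3 carries a methyl group and is doubly bonded to N6. N6 carries the formal positive charge and a second methyl group, and is singly bonded to N2. N2 carries the formal negative charge and a phenyl ring with a fluorine atom meta to the nitrogen. The alkyne is chloroacetylene: C9 carries the chlorine atom, C7 carries the hydrogen atom, and C9-C7 is a triple bond.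

The right side holds one molecule, a neutral five-membered ring of three nitrogen atoms and two carbon atoms. In this product N3-N6 drops to a single bond, and C9-C7 is a double bond. The formal charges of N6 and N2 are gone. The new bond N3-C9 links the methyl-bearing nitrogen to the chlorine-bearing carbon, and the new bond N2-C7 links the aryl-bearing nitrogen to the carbon that carries hydrogen.

Each reaction energy is taken between the separate, relaxed molecules of the two sides; the geometries come from B3LYP-D3(BJ)/def2-SVP and stay the same at both levels; electronic energies in the gas phase are used throughout. This step's reaction energy reads -64.8 kcal/mol at B3LYP/def2-SVP and -71.9 kcal/mol at B3LYP-D3(BJ)/def2-SVP, a shift of -7.1 kcal/mol. Over 413 counted steps of this class, the shift has a median of -8.1 kcal/mol, eight of ten from -9.8 kcal/mol to -6.8 kcal/mol; among those counted, this step lies inside that span. As to a further step of the class, its reaction energy at B3LYP/def2-SVP less 8.1 kcal/mol stands for the one at B3LYP-D3(BJ)/def2-SVP, allowing 1.7 kcal/mol, that span's farthest reach from its median; such a margin covers the move from one level to the other and says nothing of the error left at the second. For this step the rule yields -64.8 kcal/mol less 8.1 kcal/mol, that is -72.9 kcal/mol, against -71.9 kcal/mol at B3LYP-D3(BJ)/def2-SVP, a gap of 1.0 kcal/mol, inside the margin.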